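In `C[C:2](=[O:6])/[CH:7]=[C:1](/c1ccoc1)[CH3:3]>>C/[C:2]([OH:6])=[CH:7]/[C:1](c1ccoc1)=[CH2:3]` the bonds to be made and broken are H3-O6, which forms, and H3-C3, which breaks. The step drawn here, read from left to right, is a [1,5] sigmatropic shift of hydrogen from a methyl group, cis to the carbonyl group, to the oxygen of an enone or enal, giving a dienol. The reactant `C[C:2](=[O:6])/[CH:7]=[C:1](\[CH3:3])c1ccoc1` is a ketone whose carbonyl carbon C2 carries the oxygen O6, a methyl group and the alkene carbon C7. C7 bears one hydrogen and is joined by a double bond to C1. C1 carries a furan ring and the methyl carbon C3, which holds H3 and two further hydrogens. H3 passes from C3 to O6, the two ends of the chain O6, C2, C7, C1, C3. Along that chain the drawn bonds change in turn: C2-O6 drops to a single bond, C7-C2 rises to a double bond, C1-C7 drops to a single bond, and C3-C1 rises to a double bond. New in the product `[CH2:3]=[C:1](/[CH:7]=[C:2](/C)[OH:6])c1ccoc1` are the hydroxyl group on C2, made up of O6 and H3, and the methylene end at C3, which now bears two hydrogens. Geometries from B3LYP-D3(BJ)/def2-SVP; on them electronic energies in the gas phase, barriers from the reactant at its lowest located minimum. From M06-2X/def2-TZVP to ωB97M-V/def2-TZVP this step's barrier goes from 29.7 kcal/mol to 29.9 kcal/mol: by +0.2 kcal/mol. In its class the 225 steps computed alike have a median move of +0.5 kcal/mol; eight of ten of those steps lie between +0.2 kcal/mol and +0.8 kcal/mol: this step lies at the lower edge of that span. For a next step of this class computed alike, add the class's median to its barrier at M06-2X/def2-TZVP and allow 0.3 kcal/mol either way for the barrier at ωB97M-V/def2-TZVP: the sum lay that near in eight of ten or more of the steps counted. Left as it stands, this step's 29.7 kcal/mol at M06-2X/def2-TZVP lies 0.2 kcal/mol from its barrier at ωB97M-V/def2-TZVP; the sum comes to 30.2 kcal/mol with the median, 0.3 kcal/mol away: within the allowance; for this one step adding the median widens the miss. This step belongs to the 225 steps counted.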